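On seeing `C[O:6][CH3:2].[H]/[N:1]=[C:3](/C)CC>>CC[C:3](C)([NH:1][CH3:2])[O:6]C`, the forecaster pictured a single four-center event in which O6 would add to C3 while C2 would pass from O6 to N1. The drawing itself shows what must change. On the left stand an ether with two methyl groups on O6 and an imine whose N1 bears a hydrogen and whose C3 bears a methyl and an ethyl group. On the right C3 carries four single bonds, to the methyl group, the ethyl group, N1 and O6, and N1 carries C2. Two bonds form, N1-C2 and C3-O6; one breaks, C2-O6; and C3-N1 drops to a single bond. Partner A is `C[O:6][CH3:2]`, which bears C2 and O6, and partner B is `[H]/[N:1]=[C:3](/C)CC`, which bears N1 and C3.

The forecaster reasoned that C2 would travel in a strongly bent, front-side fashion inside the ring of four atoms. It reasoned that such a transfer could not adopt the linear backside arrangement of a bimolecular nucleophilic substitution. The forecaster expected C2-O6 to be stretched well beyond its normal length at the transition state, with C2 flattened and shared between O6 and N1. It expected C3-O6 to be the better developed part of the motion as C3 pyramidalized. The forecaster concluded that this forming bond should be somewhat shorter than the breaking one.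

The forecaster reasoned that the four-center arrangement should govern the cost of the step. It argued that neither partner should be helped by an activating group such as an ester or cyano group. The forecaster judged the ether oxygen a poor nucleophile and C3 only weakly electrophilic. The forecaster judged that N1 should be a reasonable nucleophile toward C2, but that the four-center arrangement should outweigh this. The forecaster inferred one figure for the barrier above the complex of the two partners from these points. The forecaster reasoned that exchanging the carbon-nitrogen pi bond and an ether carbon-oxygen bond for two new sigma bonds should be mildly exothermic. It concluded that this step with its barrier should have a central transition state roughly midway between reactant and product in bond lengths.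

The calculation opens with the form of the path. The path has a single stage. Energies enter next. Barriers are counted from the complex of the two partners; unless something else is named they are given in electronic energy, in the gas phase, at ωB97M-V/def2-TZVP//B3LYP-D3(BJ)/def2-SVP. The first question is what it costs to bend each partner into its shape at the saddle point. The 59.3 kcal/mol of electronic energy to distort partner A, the 18.6 kcal/mol of electronic energy to distort partner B and the electronic interaction energy of -5.3 kcal/mol between them add up to the barrier of 72.6 kcal/mol in electronic energy above the separated molecules at B3LYP-D3(BJ)/def2-SVP in the gas phase. The electronic distortion energy of partner B at B3LYP-D3(BJ)/def2-SVP in the gas phase, 18.6 kcal/mol, is smaller than that of partner A, 59.3 kcal/mol. The saddle point stands at a barrier of 80.0 kcal/mol in electronic energy above the complex of the two partners at ωB97M-V/def2-TZVP//B3LYP-D3(BJ)/def2-SVP in the gas phase. The blind forecast of 58.0 kcal/mol for the barrier in electronic energy above the complex of the two partners at ωB97M-V/def2-TZVP//B3LYP-D3(BJ)/def2-SVP in the gas phase was 22.0 kcal/mol too low. The step as a whole carries a -12.8 kcal/mol reaction energy in electronic energy between the minima at the two ends of the path at ωB97M-V/def2-TZVP//B3LYP-D3(BJ)/def2-SVP in the gas phase.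

The frontier orbitals come next. Partner A has the HOMO of partner A at -7.0 eV at B3LYP-D3(BJ)/def2-SVP and the LUMO of partner A at 1.6 eV at B3LYP-D3(BJ)/def2-SVP. Partner B has the HOMO of partner B at -6.8 eV at B3LYP-D3(BJ)/def2-SVP and the LUMO of partner B at 0.2 eV at B3LYP-D3(BJ)/def2-SVP. Between the two molecules, the gap from the HOMO of partner B to the LUMO of partner A at B3LYP-D3(BJ)/def2-SVP, 8.4 eV, is larger than the gap from the HOMO of partner A to the LUMO of partner B at B3LYP-D3(BJ)/def2-SVP, 7.1 eV.

The geometry of the saddle point remains, taken one bond at a time. The ether bond C2-O6 has a C2-O6 distance of 1.41 Å at the reactant end of the path and a C2-O6 distance of 1.93 Å at the transition state. The forecast of 2.02 Å for C2-O6 was 0.09 Å too long, which counts as a hit. The new bond C3-O6 has a C3-O6 distance of 1.45 Å at the product end of the path, against a C3-O6 distance of 1.65 Å at the transition state. The forecast of 1.90 Å for C3-O6 was 0.25 Å too long. The bond that carries the methyl group to nitrogen, N1-C2, has an N1-C2 distance of 2.23 Å and an N1-C2 distance of 1.46 Å at the product end of the path.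

The electronic structure of the four reacting atoms can now be read. Charges are IAO charges and bond orders are Wiberg bond orders in the IAO basis, at B3LYP-D3(BJ)/def2-SVP. The imine carbon carries 0.20 e on C3 at the reactant end of the path and 0.31 e on C3 at the transition state. Its neighbour in the imine carries -0.45 e on N1 at the reactant end of the path and -0.57 e on N1 at the transition state. The transferred methyl carbon carries -0.17 e on C2 at the reactant end of the path and -0.21 e on C2 at the transition state. The ether oxygen carries -0.38 e on O6 at the reactant end of the path and -0.36 e on O6 at the transition state.

The saddle point has a bond order of 0.60 for C3-O6, a bond order of 0.46 for C2-O6 and a bond order of 0.44 for N1-C2. The imine bond stands at a bond order of 1.29 for C3-N1. How far each bond has come is a separate question. C3-O6 stands at 67% of its change in bond order. C2-O6 stands at 53% of its change in bond order. N1-C2 stands at 43% of its change in bond order. On average the three forming and breaking bonds stand at 55% of their change in bond order. The blind forecast that the transition state would be central holds: the transition state is central.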